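The forecaster could see the drawn structures, the bonds that change, the level and the medium; it could see no number from the calculation. The reaction as drawn is `CC[S:8]Cc1cccnc1.FC(F)(F)[C:2](=[O:5])[O:7][OH:9]>>CC[S@:8](Cc1cccnc1)=[O:9].FC(F)(F)[C:2]([OH:5])=[O:7]`. As drawn, from left to right, this step is an oxidation of a sulfide or thiophene at sulfur by a peracid. The barrier is computed for the neutral sulfide and the neutral peracid in the gas phase, so it gives no rate, and this step alone does not show how a sulfide compares with its sulfoxide. Partner A is `CC[S:8]Cc1cccnc1`, which bears S8, and partner B is `[O:5]=[C:2]([O:7][OH:9])C(F)(F)F`, which bears H9, C2, O5, O7 and O9. In partner A, S8 carries an ethyl group and a methylene group, and the methylene group links it to a pyridine ring. In partner B, C2 carries a trifluoromethyl group and the carbonyl oxygen O5, and it is joined through O7 to O9, which bears H9. Read off the drawing, S8-O9 forms and O9-O7 breaks, while O9-H9 breaks and H9-O5 forms.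

The forecaster pictured a transfer of O9 to sulfur in a single event. The forecaster reasoned that the sulfur lone pair would attack O9 along the axis of the weak peroxide bond, and that H9 would slide over to O5. The forecaster judged that the alkyl groups would make sulfur a good donor and that the pyridine ring would withdraw only mildly. The forecaster thought the trifluoromethyl group would make O9 markedly more electrophilic. A strong donor meeting a strong acceptor should ease the electronic part of the barrier. The transition state should then come before much bond reorganization. Sulfur would still stand outside normal bonding distance, and the proton would still rest on O9 while leaning toward O5. The forecaster concluded that the transition state would be early. The forecaster reasoned that bringing two molecules together would cost translational and rotational entropy, and that this cost would come on top of the electronic barrier.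

The optimised saddle point has an S8-O9 distance of 2.33 Å at the transition state. The forecast of 2.10 Å for S8-O9 came out 0.23 Å too short. The bond from oxygen to the proton starts from an O9-H9 distance of 1.00 Å at the reactant end of the path and stands at an O9-H9 distance of 0.99 Å at the transition state. The forecast of 1.02 Å for O9-H9 came out 0.03 Å too long, which counts as a hit. The peroxide link goes from an O9-O7 distance of 1.42 Å at the reactant end of the path to an O9-O7 distance of 1.70 Å at the transition state, and the proton's new partner shows an H9-O5 distance of 1.87 Å.

The next question is how far each bond has come, and here bond orders are Wiberg bond orders in the IAO basis and charges are IAO charges, at B3LYP-D3(BJ)/def2-SVP. The saddle point combines S8-O9 with a bond order of 0.33 at the transition state with O9-O7 with a bond order of 0.62. Within the carboxyl unit the calculation has O7-C2 with a bond order of 1.28 and C2-O5 with a bond order of 1.67. S8-O9 has covered 26% of the way to its product bond order, and O9-O7 has covered 35% of the way to its product bond order. The four forming and breaking bonds have made 16% of their change in bond order on average. The blind forecast that the transition state would be early holds: the transition state is early. Along the path the bonds change in one stage, and along the path H9-O5 lags behind S8-O9.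

Charge passes between the molecules as well: partner A has given up 0.32 e of charge at the transition state. On the sulfur atom the computed values are 0.10 e on S8 at the reactant end of the path and then 0.28 e on S8 at the transition state. Of the two pairings of frontier orbitals, the gap from the HOMO of partner A to the LUMO of partner B at B3LYP-D3(BJ)/def2-SVP, 4.5 eV, is smaller than the gap from the HOMO of partner B to the LUMO of partner A at B3LYP-D3(BJ)/def2-SVP, 7.7 eV.

Energy comes last, and what follows is free energy (low modes after Grimme, 1 M) at ωB97M-V/def2-TZVP on geometries from B3LYP-D3(BJ)/def2-SVP in the gas phase, with each barrier counted from the separated molecules, wherever nothing else is named. The step as a whole carries a -47.5 kcal/mol reaction energy at ωB97M-V/def2-TZVP//B3LYP-D3(BJ)/def2-SVP in the gas phase, in free energy (low modes after Grimme, 1 M), between the separate, relaxed molecules of the two sides. With the saddle point and the minima on both sides kept as optimised at B3LYP-D3(BJ)/def2-SVP, the barrier in free energy (low modes after Grimme, 1 M) above the separated molecules in the gas phase comes to 7.4 kcal/mol at B3LYP-D3(BJ)/def2-SVP, 11.9 kcal/mol at PBE0-D3(BJ)/def2-SVP, 16.5 kcal/mol at ωB97X-D/6-311+G(d,p), 17.4 kcal/mol at ωB97X-D/def2-SVP and 19.1 kcal/mol at ωB97M-V/def2-TZVP. The blind forecast of 18.0 kcal/mol for the barrier in free energy (low modes after Grimme, 1 M) above the separated molecules at ωB97M-V/def2-TZVP//B3LYP-D3(BJ)/def2-SVP in the gas phase came out 1.1 kcal/mol too low, which counts as a hit.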